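Start with what hangs on the reacting atoms in `C[C:2]([O:7][C@H:6](c1cccc(Cl)c1)[CH:1]=[CH2:9])=[CH2:8]>>C[C:2](=[O:7])[CH2:8][CH2:9]/[CH:1]=[CH:6]/c1cccc(Cl)c1`. C6 carries a chlorine-bearing benzene ring and a hydrogen, and it is joined to O7 and to the vinyl carbon C1. On the other side of O7, C2 carries a methyl group and the methylene end C8. C9 is the second methylene end, at the tip of the vinyl group. The product is a ketone at C2, with C8 and C9 linking it to a trans alkene between C1 and C6 that carries the ring.

As drawn, from left to right, this step is a Claisen-type [3,3]-sigmatropic rearrangement of an allyl vinyl or allyl aryl ether, sulfide or amine.

C8-C9 forms and O7-C6 breaks. C2-O7 rises to a double bond and C6-C1 gains double-bond character, while C8-C2 and C1-C9 each drop to a single bond. At the saddle point the reacting atoms form a ring of six atoms, lying roughly as in the boat form of cyclohexane.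

The forecaster reasoned that the shift would need no charge separation, so that geometry and bond overlap would set the barrier. The forecaster expected the boat to cost energy, with the two three-atom fragments eclipsed over each other. The forecaster reasoned that the aryl group on C6 could not sit fully equatorial. The forecaster thought the methyl on C2 would help the carbonyl developing at C2, and it thought the aryl group on C6 would help the carbon losing oxygen. It concluded that the barrier would start somewhat below that of the bare parent and that the boat would add a penalty on top. The forecaster expected the step to run downhill, since a carbon-oxygen double bond would replace a carbon-carbon double bond. It reasoned that the conjugated trans alkene of the product would add further gain, and it judged the vinyl ether conjugation lost from the reactant to be weak.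

Now the energies: unless the sentence names something else, read every energy as electronic energy at ωB97M-V/def2-TZVP on geometries from B3LYP-D3(BJ)/def2-SVP in the gas phase and every barrier as measured from the reactant at its lowest located minimum. The saddle point stands at a barrier of 33.7 kcal/mol above the reactant at its lowest located minimum, in electronic energy at ωB97M-V/def2-TZVP//B3LYP-D3(BJ)/def2-SVP in the gas phase. For the height of this climb, the blind forecast of 32.0 kcal/mol for the barrier in electronic energy above the reactant at its lowest located minimum at ωB97M-V/def2-TZVP//B3LYP-D3(BJ)/def2-SVP in the gas phase proved 1.7 kcal/mol too low, which counts as a hit.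

The path has a starting point of its own, and the same saddle point comes out at a barrier of 32.7 kcal/mol above the minimum at the reactant end of the path, in electronic energy at ωB97M-V/def2-TZVP//B3LYP-D3(BJ)/def2-SVP in the gas phase.

A chemist choosing a method will want to see the same structures under other levels. The barrier in electronic energy above the reactant at its lowest located minimum in the gas phase, always with the saddle point and the minima on both sides as optimised at B3LYP-D3(BJ)/def2-SVP, comes to 26.3 kcal/mol at B3LYP-D3(BJ)/def2-SVP, 26.5 kcal/mol at B3LYP/6-31G(d), 30.5 kcal/mol at PBE0-D3(BJ)/def2-SVP, 34.9 kcal/mol at ωB97X-D/def2-SVP and 33.7 kcal/mol at ωB97M-V/def2-TZVP. Each level can then be set against the one that supplied the geometries. In electronic energy in the gas phase, the change from B3LYP-D3(BJ)/def2-SVP to B3LYP/6-31G(d)//B3LYP-D3(BJ)/def2-SVP moves the barrier, counted from the reactant at its lowest located minimum, by 0.2 kcal/mol: the two values count as about the same. Next, in electronic energy in the gas phase, the change from B3LYP-D3(BJ)/def2-SVP to PBE0-D3(BJ)/def2-SVP//B3LYP-D3(BJ)/def2-SVP raises the barrier, counted from the reactant at its lowest located minimum, by 4.2 kcal/mol. Then, in electronic energy in the gas phase, the change from B3LYP-D3(BJ)/def2-SVP to ωB97X-D/def2-SVP//B3LYP-D3(BJ)/def2-SVP raises the barrier, counted from the reactant at its lowest located minimum, by 8.6 kcal/mol.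

That leaves where the step leads. The path ends with a reaction energy of -23.0 kcal/mol between the minima at the two ends of the path, in electronic energy at ωB97M-V/def2-TZVP//B3LYP-D3(BJ)/def2-SVP in the gas phase. The geometry's own level gives a reaction energy of -24.3 kcal/mol between the minima at the two ends of the path, in electronic energy at B3LYP-D3(BJ)/def2-SVP in the gas phase. The calculation also has a reaction energy of -21.9 kcal/mol between the reactant and the product, each at its lowest located minimum, in electronic energy at ωB97M-V/def2-TZVP//B3LYP-D3(BJ)/def2-SVP in the gas phase. The blind forecast of -20.0 kcal/mol for the reaction energy in electronic energy between the reactant and the product, each at its lowest located minimum at ωB97M-V/def2-TZVP//B3LYP-D3(BJ)/def2-SVP in the gas phase proved 1.9 kcal/mol too high, which counts as a hit.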